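Start with the groups that flank the turning bond, as they set the shape of each of these three molecules. In `C1N(c2[n:3][c:1](-[c:7]3[c:2]4c(n(C)[cH:4]3)ccc[cH:6]4)[c:5]3c(n2)cccc3)CCN(C)C1`, compound P, C1 sits in the pyrimidine half of a quinazoline and C7 sits in the pyrrole half of an indole. Next to the axis of compound P, C4 bears a hydrogen, C2 belongs to a fused ring, N3 is bare and C5 belongs to a fused ring. Farther out, the indole has a methyl group on its ring nitrogen, and the quinazoline holds a piperazine on the carbon between its two ring nitrogens, with a methyl group on the far nitrogen of that piperazine.

In `[cH:14]1cc(c2cccc[c:12]2[c:10]1-[n:15]1[c:11](nc2[c:8]1ccnc2)[S:13][C@H](C(OC)=O)C)C#N`, compound Q, N15 belongs to an imidazole fused to a pyridine, and C10 belongs to a naphthalene. Next to the axis of compound Q, C8 belongs to a fused ring, C11 bears a sulfur substituent, C14 bears a hydrogen and C12 belongs to a fused ring. The sulfur, S13, leads on to a carbon holding a methyl group and a methyl ester, and the ring of C10 carries a cyano group opposite C10.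

In `COc1cccc([c:20]1-[c:21]1[n:22](-[c:23]2[cH:16]cnc3[c:17]2ccc(c3)Cl)[n:19]c(NC(=O)C2(C(O)=O)CCCCC2)c1)OC`, compound R, N22 belongs to a pyrazole and C23 to a quinoline with a chlorine on its benzene half. Of the four atoms beside the axis of compound R, N19 is bare, C21 bears an aryl ring, C16 bears a hydrogen and C17 belongs to a fused ring. That aryl ring is a phenyl with methoxy groups on both sides of C20. Beyond N19, the pyrazole carbon holds an amide nitrogen, and the amide leads to a cyclohexane carbon that also carries a carboxylic acid.

Each shows a turn about the bond that joins two aromatic rings, by way of the flat form. The labels on the drawings serve for every atom named below. OrbMol v2 (a neural network potential) produced both geometries and energies. Take the quinazoline and indole pair first. In the flat form of compound P C2 lines up with N3, and C4 with C5. The twist about C7-C1 of compound P is about 30° in the form it leaves, 3° at the transition state and about 40° in the form it reaches. Where C2 of compound P passes N3, the nearest approach is H6···N3 at 2.37 Å.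

Now turn to the naphthalene and its fused imidazole. Going through the plane brings C11 of compound Q past C14 and C8 past C12. The angle between the two ring planes of compound Q is about 70° in the form it leaves, 18° at the saddle point and about 70° in the form it reaches. On the edge where C11 of compound Q faces C14, the closest contact at the transition state is S13···H14 at 2.34 Å.

Last comes the pyrazole on its quinoline. At the transition state C21 of compound R faces C16 and N19 faces C17. At the saddle point the twist of one ring against the other of compound R comes to 0°; it is about 55° in the form it leaves and about 55° in the form it reaches. Where C21 of compound R passes C16, the nearest approach is C20···H16 at 2.19 Å. C20-C21 of compound R turns as well on the way.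

How do the three barriers rank? Barriers count from the starting form, in gas-phase electronic energy. The computation finds a barrier of 3.7 kcal/mol for compound P. A single starting conformer stands behind each barrier. The pyrazole with its quinoline takes a climb of 8.8 kcal/mol to the saddle point for compound R. A single saddle point was located per molecule, and more may exist. The imidazole with its naphthalene takes a climb of 28.5 kcal/mol to the saddle point for compound Q. These molecules differ in more than the groups beside the axis. The end of compound P lies at 0.2 kcal/mol against the start, which counts as level. The end minus the start of compound Q comes to 0.1 kcal/mol, and the two count as level. The potential approximates ωB97M-V with def2-TZVPD. End minus start of compound R comes to 0.0 kcal/mol, and the two count as level. From the lowest barrier to the highest the order is compound P, compound R, compound Q.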